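`[O:5]=[CH2:7].CO/[C:6](=[N:1]/[H])[CH3:4]`

Look at the two structures with me. The forecaster thought at once of a ring of six reacting atoms, O5, C7, C4, C6, N1 and H1, through which two groups change hands. What did it make of the carbon that has to move? The forecaster reasoned that a methyl carbon should be a poor migrating atom in such a ring. It reasoned that carbon is directional and that the carbon-carbon bond to be given up is strong. From this the forecaster expected a very high climb. It expected the energies of the two sides to lie close to each other, so the saddle point should sit in the middle of the path. The methyl carbon should then stand about midway between its old and its new neighbour, with the old bond stretched. The hydrogen was expected to be roughly shared between nitrogen and oxygen.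

Now let us fix the names and read the drawing. You need to know who is who: partner A is `[H]/[N:1]=[C:6](\[CH3:4])OC`, which bears N1, C4, C6 and H1, and partner B is `[CH2:7]=[O:5]`, which bears O5 and C7. The whole change is `[O:5]=[CH2:7].CO/[C:6](=[N:1]/[H])[CH3:4]>>CO[C:6]#[N:1].[OH:5][CH2:7][CH3:4]`. Which bonds are involved? C7-C4 forms and O5-H1 forms. C4-C6 breaks and H1-N1 breaks. The two products are `COC#N` and `CCO`.

Where do the atoms stand at the top of the path? Begin with the methyl carbon and its old neighbour. The optimised structure starts with C4-C6 measuring 1.51 Å at the reactant end of the path, and at the top you find C4-C6 measuring 2.02 Å at the transition state. On this distance, the forecast of 2.10 Å for C4-C6 is 0.08 Å longer than the calculated value and counts as a hit. On the other side of the methyl carbon the calculation has C7-C4 measuring 2.03 Å. Now turn to the hydrogen. The bond it is giving up appears as H1-N1 measuring 1.34 Å, and the bond it is making appears as O5-H1 measuring 1.14 Å. The forecast of 1.30 Å for O5-H1 is 0.16 Å longer than the calculated value.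

How far have the bonds come in terms of bond order? One convention before we look: charges are IAO charges and bond orders are Wiberg bond orders in the IAO basis. For the two bonds being made, the bond order of C7-C4 at the transition state, 0.51, and that of O5-H1, 0.49, are about the same. For the two bonds being given up, the bond order of C4-C6 at the transition state, 0.42, and that of H1-N1, 0.38, are about the same. Over all four of them, the four forming and breaking bonds have made 57% of their change in bond order on average at the transition state. The computed path also comes with a synchronicity of 0.96 at the transition state. As to where on the path this saddle point lies, the blind forecast that the transition state would be central holds: the saddle point is central.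

What does it cost to get there? A word on the bookkeeping of energies: what follows is electronic energy at B3LYP-D3(BJ)/def2-SVP in the gas phase wherever nothing else is named, with each barrier counted from the complex of the two partners. You can split the cost between the two molecules, and then the electronic distortion energy of partner B at B3LYP-D3(BJ)/def2-SVP in the gas phase, 14.2 kcal/mol, is smaller than that of partner A, 96.1 kcal/mol. Against this stands an electronic interaction energy of -36.6 kcal/mol between the two distorted partners at the transition state at B3LYP-D3(BJ)/def2-SVP in the gas phase. Between the ends of the path the calculation finds a 13.0 kcal/mol reaction energy in electronic energy between the minima at the two ends of the path at B3LYP-D3(BJ)/def2-SVP in the gas phase. At this level the step is more uphill than the forecaster expected when it put the two sides close in energy. And how high is the climb itself? For this step the computed path shows a barrier of 80.2 kcal/mol in electronic energy above the complex of the two partners at B3LYP-D3(BJ)/def2-SVP in the gas phase. Set against that number, the blind forecast of 58.0 kcal/mol for the barrier in electronic energy above the complex of the two partners at B3LYP-D3(BJ)/def2-SVP in the gas phase lies 22.2 kcal/mol under the calculated value.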